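Which groups sit on the reacting atoms? The reaction as drawn is `c1ccc(C[N:8]=[N+:1]=[N-:5])cc1.C[C:7]#[C:4]Br>>C[c:7]1[n:8](Cc2ccccc2)[n:1][n:5][c:4]1Br`. As drawn, from left to right, this step is a 1,3-dipolar cycloaddition of an azide to an alkyne.

What does the azide bring? Benzyl azide holds a chain of three nitrogens. N8 bears the methylene carbon of the benzyl group, N1 in the middle carries a formal positive charge, and N5 at the end carries a formal negative charge and bears no substituent.

What does the alkyne bring? Its triple bond joins C7 to C4. C7 bears a methyl group, and C4 bears a bromine atom.

Which bonds form? Two bonds form: N8-C7 joins the benzyl-bearing nitrogen to the methyl-bearing carbon, and N5-C4 joins the end nitrogen to the bromine-bearing carbon.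

What is the product? It is a triazole, a five-membered ring of three nitrogens and two carbons, running N8, N1, N5, C4, C7. C7-C4 is now a ring bond, as are N8-N1 and N1-N5, which are drawn double in the azide. The product carries no formal charges.

The level is B3LYP-D3(BJ)/def2-SVP throughout, and the kind of energy is electronic; barriers are heights above the separated molecules; the geometries are those optimised in the gas phase, and a solvent model enters by single-point energies on them. This step's barrier is 15.2 kcal/mol in the gas phase and 16.4 kcal/mol in a conductor-like polarizable continuum model of acetonitrile: a change of +1.2 kcal/mol. Among the steps counted for the class, 486 in all, this change of medium moves the barrier by +2.0 kcal/mol in the median; +1.0 kcal/mol to +3.1 kcal/mol covers eight of ten steps; this step, itself counted, lies within that span. If a further step of this class is in question, its barrier in the gas phase plus 2.0 kcal/mol stands for the one in the conductor-like model of acetonitrile; the margin that goes with the estimate is 1.1 kcal/mol, the farthest that the span runs from its median; such a margin leaves the continuum model's own error aside; the margin of this class is larger than half of its median shift (1.1 kcal/mol against 2.0 kcal/mol): in eight of ten counted steps the barrier shifts the same way, by +1.0 kcal/mol at one end and +3.1 kcal/mol at the other. Taking this step as the case, 15.2 kcal/mol plus 2.0 kcal/mol is 17.2 kcal/mol, beside 16.4 kcal/mol computed in the conductor-like model of acetonitrile, a distance of 0.8 kcal/mol, inside the margin; had nothing been added, 1.2 kcal/mol would lie between the two.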